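The two molecules `[CH:8]#[N+:7][CH2-:5]` and `CC(C)(C)C(=O)[CH:4]=[CH2:9]` can join in two ways, and the paths differ only in which atom bonds to which. The molecule `[CH:8]#[N+:7][CH2-:5]` is a chain of three heavy atoms, with N7 in the middle, the carbon C8 at one end and the methylene end C5 at the other. The molecule `[CH2:9]=[CH:4]C(=O)C(C)(C)C` carries the carbon-carbon double bond C4-C9. Its C4 is bonded to a carbonyl carbon that also bears a tert-butyl group, and its C9 is a plain methylene end. Each end of the chain has to meet one end of the double bond, and two pairings are possible. On path 2, C8-C4 and C5-C9 form, as in `[CH:8]#[N+:7][CH2-:5].CC(C)(C)C(=O)[CH:4]=[CH2:9]>>CC(C)(C)C(=O)[C@H:4]1[CH:8]=[N:7][CH2:5][CH2:9]1`. On path 1, C8-C9 and C5-C4 form, as in `[CH:8]#[N+:7][CH2-:5].CC(C)(C)C(=O)[CH:4]=[CH2:9]>>CC(C)(C)C(=O)[C@@H:4]1[CH2:5][N:7]=[CH:8][CH2:9]1`. On both paths C4-C9 drops to a single bond, and C8-N7 drops from a triple to a double bond.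

The products are `CC(C)(C)C(=O)[C@H:4]1[CH:8]=[N:7][CH2:5][CH2:9]1` from path 2 and `CC(C)(C)C(=O)[C@H:4]1[CH2:9][CH:8]=[N:7][CH2:5]1` from path 1. Each holds a five-membered ring with one nitrogen atom and one carbon-nitrogen double bond. The carbonyl group stays on C4 in both, and the difference lies in the neighbours of C4 in the ring. In the product of path 2, C4 is bonded to C8, the carbon of the carbon-nitrogen double bond. In the product of path 1, C4 is bonded to the methylene carbon C5, and C9 stands between C4 and C8.

Three questions are open. How far has each new bond come at each transition state? How high is each barrier? And in what do the two transition states differ?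

Throughout, by bond order is meant the Wiberg bond order in the IAO basis, by charge the IAO charge, at B3LYP-D3(BJ)/def2-SVP. In both transition states the carbonyl group is s-cis to the reacting double bond C4-C9. Take the pairing of C8 with C4 and of C5 with C9. There, C8-C4 stands at 16% of its change in bond order at the transition state of path 2, and C5-C9 stands at 27% of its change in bond order. The other pairing joins C8 to C9 and C5 to C4. For this one, C8-C9 stands at 24% of its change in bond order at the transition state of path 1, and C5-C4 stands at 12% of its change in bond order. Where do these saddle points stand between the starting molecules and the ring? In the calculation, the transition state is early in both paths.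

Now the energies. Note that what follows is electronic energy at ωB97M-V/def2-TZVP on geometries from B3LYP-D3(BJ)/def2-SVP in the gas phase wherever nothing else is named, with each barrier counted from the separated molecules. How high do the two barriers come out? From path 2 to path 1 the barrier in electronic energy above the separated molecules at ωB97M-V/def2-TZVP//B3LYP-D3(BJ)/def2-SVP in the gas phase goes down by 1.1 kcal/mol, from 0.9 kcal/mol to -0.2 kcal/mol. Of the two, path 1 is favoured over path 2, of the paths computed.

In what, then, do the transition states differ? The charges offer a place to look, beginning at the two ends of the chain. For those atoms, the two paths are about the same in the charge on C8 and the charge on C5, all at the transition state. The two carbons of the former double bond come next. The optimised structures show a charge of -0.20 e on C4 at the transition state of path 2 and a charge of -0.27 e on C9. For the other pairing, they show a charge of -0.25 e on C4 at the transition state of path 1 and a charge of -0.22 e on C9.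

The two rings carry the same atoms in a different order, and the energy of each product can be set beside that of the other. Here, the reaction energy in electronic energy between the separate, relaxed molecules of the two sides at ωB97M-V/def2-TZVP//B3LYP-D3(BJ)/def2-SVP in the gas phase on path 1, -76.8 kcal/mol, is lower than that on path 2, -75.5 kcal/mol. A further comparison of the barriers stands beside the gap given above: the barrier in electronic energy above the separated molecules at B3LYP-D3(BJ)/def2-SVP in the gas phase on path 2, -1.9 kcal/mol, is higher than that on path 1, -3.3 kcal/mol.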